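Two routes lead from one pair of molecules to one ring: can you say which of them, endo or exo, has the lower barrier?

Begin with the partners, and keep your eye on the labels. The diene is `[CH2:9]=[CH:4][CH:6]=[CH2:7]`, a chain of four carbons with C9 and C7 as its two methylene ends and C4 and C6 in the middle. The other partner is `CS(=O)(=O)[C:5](C)=[CH2:1]`. Its double bond joins the methylene carbon C1 to C5, and C5 also carries a methyl group and a methylsulfonyl group.

What has to happen to these two molecules? Read the labels through `[CH2:9]=[CH:4][CH:6]=[CH2:7].CS(=O)(=O)[C:5](C)=[CH2:1]>>CS(=O)(=O)[C@@:5]1(C)[CH2:7][CH:6]=[CH:4][CH2:9][CH2:1]1`. C9-C1 forms and C7-C5 forms, and those two new bonds close a ring of six atoms. Inside the old diene, C4-C6 rises to a double bond, while C9-C4 drops to a single bond and C6-C7 drops to a single bond. C1-C5 drops to a single bond as well. The product is `C[C@:5]1(S(C)(=O)=O)[CH2:7][CH:6]=[CH:4][CH2:9][CH2:1]1`, and you can see that C5 now stands in the ring with its methyl and methylsulfonyl groups still attached.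

Now look at the fork. Both paths make the same two bonds and arrive at the same product, and in both the reacting atoms form a ring of six atoms at the transition state. They go by two names, endo and exo. That leaves you with three open questions. What do the two new bonds look like at each transition state? How high is each barrier? And is there anything in the geometry that separates the two paths?

One convention before we measure anything: charges are IAO charges and bond orders are Wiberg bond orders in the IAO basis, at B3LYP-D3(BJ)/def2-SVP.

Start with the endo path and put a ruler on its two new bonds. C7-C5 at the endo transition state, 2.38 Å, is longer than C9-C1, 2.19 Å. Now do the same on the exo path. C9-C1 at the exo transition state, 2.17 Å, is shorter than C7-C5, 2.41 Å. And where do these saddle points stand on the way from the partners to the ring? The transition state is early in both paths.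

Next you need energies, and for those the ground rules come here: energies are given in electronic energy at ωB97M-V/def2-TZVP//B3LYP-D3(BJ)/def2-SVP in the gas phase, unless something else is named, and a barrier is counted from the separated molecules. How high are the two barriers, then? The barrier in electronic energy above the separated molecules at ωB97M-V/def2-TZVP//B3LYP-D3(BJ)/def2-SVP in the gas phase on the exo path, 17.6 kcal/mol, and that on the endo path, 18.2 kcal/mol, are about the same. How far apart are they? The barrier in electronic energy above the separated molecules at ωB97M-V/def2-TZVP//B3LYP-D3(BJ)/def2-SVP in the gas phase of the endo path and that of the exo path lie 0.6 kcal/mol apart, which counts as about the same. Can you name a path now, as our opening question asked? The exo path and the endo path lie too close to name a winner.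

What about the far side of the reaction, where both paths reach the ring? The reaction energy in electronic energy between the separate, relaxed molecules of the two sides at ωB97M-V/def2-TZVP//B3LYP-D3(BJ)/def2-SVP in the gas phase on the exo path, -48.9 kcal/mol, and that on the endo path, -48.9 kcal/mol, are about the same.

Back to the two saddle points, then, to compare them directly. What do they share? The two paths are about the same in the C9-C1 distance, the charge on C9, the charge on C7, the charge on C1 and the charge on C5, all at the transition state. The C7-C5 distance stands outside that list, and it deserves a second look. Side by side, the calculation has a C7-C5 distance of 2.38 Å at the endo transition state and a C7-C5 distance of 2.41 Å at the exo transition state.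

One further pair of barriers remains for you to weigh against the first pair. The barrier in electronic energy above the separated molecules at B3LYP-D3(BJ)/def2-SVP in the gas phase on the exo path, 9.3 kcal/mol, and that on the endo path, 9.8 kcal/mol, are about the same.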